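How high is the barrier of the step `Oc1c([C@H]2CC(=NN2C(=O)C[N:1](CC=C)CC=C)C)cc(Br)cc1.C[CH2:3][Br:7]>>O=C(N1[C@H](CC(C)=N1)c1c(O)ccc(Br)c1)C[N+:1]([CH2:3]C)(CC=C)CC=C.[Br-:7]`, and how long are N1-C3 and C3-Br7 at its transition state?

From the structures alone, the forecaster thought that the neutral nitrogen N1 should attack C3 from the back and drive out bromide as an ion. The change drawn is a halide displacement at carbon by a tertiary amine. N1 bears two allyl groups and a third arm that carries the amide carbonyl. C3 is the methylene carbon of the bromoethane and bears a methyl group. In the product N1 carries four carbon substituents and a formal positive charge, and bromide is an anion. N1-C3 forms and C3-Br7 breaks.

The forecaster reasoned that the transition state must pay for separating two charges. It reasoned that this cost should push the saddle point toward the product side. N1 should be fairly nucleophilic with its two allyl groups, while the neighbouring amide carbonyl should withdraw some electron density. The three arms on N1 and the methyl group on C3 should make the approach costlier. The forecaster argued that the large, polarisable molecule could offset part of the charge separation internally. The amide carbonyl could sit near the developing positive nitrogen, and the phenol hydroxyl group could reach the departing bromide. The forecaster reasoned that joining two molecules at the standard state should add a further free-energy cost to the electronic barrier.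

For the geometry, the forecaster expected a strongly stretched C3-Br7 in the transition state. N1-C3 should remain longer than in a finished ammonium centre. The arms around N1 should keep it from shortening further. The product-side character should make it fairly well formed.

Gas-phase free energy (Grimme's treatment of low modes, 1 atm and 298 K) is meant, counted from the separate molecules, unless said otherwise. Energies and geometries were produced by the neural network potential OrbMol v2.

The computation finds a barrier that comes to 33.1 kcal/mol. The blind guess of 32.0 kcal/mol for the barrier turned out 1.1 kcal/mol too low. The barrier belongs to a single starting conformer.

Next come the charges and bonds at the transition state. Bond orders (Wiberg) and charges are those of GFN2-xTB. Between the two reactants, the substrate has given up charge at the transition state, and the bromoethane has taken up charge at the saddle point. The two changing bonds show an N1-C3 bond order of 0.33 at the transition state and a C3-Br7 bond order of 0.53.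

Now the bond that breaks. The reactant has a C3-Br7 separation of 1.96 Å at the start of the path. The optimised saddle point has a C3-Br7 length of 2.53 Å in the transition state. The guess of 2.60 Å for C3-Br7 ended up 0.07 Å too long.

The bond that forms remains. The product has N1-C3 measuring 1.53 Å at the end of the path. The computed saddle point shows N1-C3 measuring 2.05 Å at the transition state. The guess of 2.05 Å for N1-C3 turned out right to the printed digit. The potential aims to copy ωB97M-V/def2-TZVPD.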